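`C/[C:2](N)=[CH:8]\[CH:3](O)[OH:4]`

A: Start with the ring of four atoms at the transition state: C2, C8, C3 and O4. C2-O4 forms and C3-O4 breaks in the same step, while C2-C8 drops to a single bond and C3-C8 rises to a double bond.

B: And the two reactions?

A: `C/[C:2](N)=[CH:8]\[CH:3](O)[OH:4]` carries a hydroxy group on C3 alongside O4, and `C/C(N)=C\CO` carries a hydrogen in that place. Nothing else differs.

B: The change sits on C3, an atom that loses a bond. Does the barrier move, and in which direction? Does the bond on C3 respond, or the new one on C2?

A: The barrier comes first. To settle the terms, what follows is electronic energy at ωB97M-V/def2-TZVP on geometries from B3LYP-D3(BJ)/def2-SVP in the gas phase wherever nothing else is named, with each barrier counted from the minimum at the reactant end of the path. The calculation then says that from the hydrogen member to the hydroxy member the barrier in electronic energy above the minimum at the reactant end of the path at ωB97M-V/def2-TZVP//B3LYP-D3(BJ)/def2-SVP in the gas phase goes down by 1.7 kcal/mol, from 56.2 kcal/mol to 54.5 kcal/mol.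

B: The group stands on C3. Which bond do we take now?

A: C3-O4, the bond on that atom. For the scale, the bond orders are of Wiberg's kind, in the IAO basis, at B3LYP-D3(BJ)/def2-SVP. As computed, C3-O4 has covered 69% of the way to its product bond order at the transition state of the hydroxy member, and C3-O4 has covered 64% of the way to its product bond order at the transition state of the hydrogen member.

B: Now the new bond, C2-O4. Which of the two has come further in each member?

A: C3-O4 is further along than C2-O4 at the transition state of the hydroxy member, and C3-O4 is further along than C2-O4 at the transition state of the hydrogen member.

B: How do the two members compare in overall progress and evenness?

A: The two members are about the same in the mean share of their change in bond order that the two forming and breaking bonds have made, the share of its change in bond order that C2-O4 has made and the synchronicity, all at the transition state.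

B: Where on the path does the saddle point lie?

A: The transition state is central in both members.

B: And where does the step end?

A: In the calculation, the reaction energy in electronic energy between the minima at the two ends of the path at ωB97M-V/def2-TZVP//B3LYP-D3(BJ)/def2-SVP in the gas phase for the hydrogen member, -3.6 kcal/mol, is lower than that for the hydroxy member, 2.1 kcal/mol.

B: What do the barriers look like at the geometry's own level?

A: The hydroxy member has a 55.0 kcal/mol barrier in electronic energy above the minimum at the reactant end of the path at B3LYP-D3(BJ)/def2-SVP in the gas phase for the hydroxy member. The hydrogen member has a 57.3 kcal/mol barrier in electronic energy above the minimum at the reactant end of the path at B3LYP-D3(BJ)/def2-SVP in the gas phase for the hydrogen member.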